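How far along its path does the saddle point lie when this tetrazole gives up dinitrogen, and does it stand with the other steps of its class?

In `CC(=O)N(C)c1ccc(-[c:9]2[n:1][n:5][n:3](C)[n:8]2)cc1>>CC(=O)N(C)c1ccc([C:9]#[N+:8][N-:3]C)cc1.[N:1]#[N:5]` the bonds that have to be made and broken can be read off by their labels: C9-N1 and N3-N5 break. Nothing new has to be made between atoms that were apart. The bonds C9-N8 and N5-N1 stay in place: each is a ring bond on the left of the arrow and a triple bond on the right. As drawn, from left to right, this step is a loss of dinitrogen from a 2,5-disubstituted tetrazole to a nitrile imine.

Now take the molecules one at a time, slowly. The reactant, `CC(=O)N(C)c1ccc(-[c:9]2[n:1][n:5][n:3](C)[n:8]2)cc1`, carries a tetrazole, a five-membered ring of one carbon and four nitrogens. Go round that ring by its labels: C9 is bonded to N1, N1 to N5, N5 to N3, N3 to N8, and N8 to C9. Each of the two breaking bonds is thus a ring bond, and cutting both opens the ring and takes out the pair N1 and N5.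

What sits on the reacting atoms? C9 is the one ring carbon, and it bears a benzene ring. N3 bears a methyl group. N1, N5 and N8 carry no substituent. Across the benzene ring from C9, at the para position, stands an amide nitrogen with a methyl group and an acetyl group on it.

One product is `[N:1]#[N:5]`, dinitrogen, made of N1 and N5 joined by their triple bond. The other is `C[N-:3][N+:8]#[C:9]c1ccc(N(C)C(C)=O)cc1`, the nitrile imine. Its chain runs from C9 through N8 to N3, with a formal plus charge on N8 and a formal minus charge on N3. Count the neighbours of C9: on the left they are N1, N8 and the benzene ring, on the right N8 and the benzene ring. Count those of N3 as well: on the left they are N5, N8 and the methyl group, on the right N8 and the methyl group. The amide end of the molecule is drawn alike on both sides.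

A bond's progress is the share made of its change in Wiberg bond order from end to end of the path; the energies, electronic, in the gas phase, at B3LYP-D3(BJ)/def2-SVP, count from the minimum at the reactant end of the path. This step's barrier is 44.4 kcal/mol and its reaction energy +25.9 kcal/mol. The saddle point has C9-N1 at 1.83 Å (bond order 0.50) and N3-N5 at 2.16 Å (bond order 0.32). 69%: so far, on the mean, the two breaking bonds have come at the saddle point; over 74 steps of the class, computed alike, the median is 68%, and the middle eight tenths run from 67% to 71%: this step lies inside that span. Cut in two at their median reaction energy, +20.4 kcal/mol, these steps stand so: the less uphill half has its saddle points at a median of 68%, the other half at 69%: within a point of each other: in this class the two halves do not part; this step is of the more uphill half. Its class beside two others computed alike, in the order of their median reaction energies; each gives that median and the median of how far the bonds have come at the saddle points: an addition of a singlet carbene to an alkyne (a cyclopropene forms), 45 steps: -66.8 kcal/mol, 26%; a Claisen-type [3,3]-sigmatropic rearrangement of an allyl vinyl or allyl aryl ether, sulfide or amine, 2,117 steps: -16.3 kcal/mol, 44%; this step's class, 74 steps: +20.4 kcal/mol, 68%. In this step's class the bonds have come within 3 points of the class's median in eight of ten or more of the steps: so much to allow for on a next step of the class.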